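Let us start with what sits where on the board: `FC(F)(F)O[C:5]1=[C:4](Cl)[C:2](=[O:1])[C:10](=[O:3])[O:8]1>>[O+:3]#[C-:10].FC(F)(F)O[C:5](=[O:8])[C:4](Cl)=[C:2]=[O:1]`. The ring on the left has five atoms: C5, C4, C2, C10 and O8. C5 carries the trifluoromethoxy group and is bonded to O8 in the ring. Chlorine sits on C4, next to C2. C2 and C10 are neighbouring carbonyl carbons, holding O1 and O3, and C10 is also joined to O8.

The step drawn here, read from left to right, is a loss of carbon monoxide from a furan-2,3-dione to an alpha-oxoketene.

We follow the atoms through. O8-C10 breaks and C10-C2 breaks, so C10 leaves the ring with O3 as carbon monoxide. O8-C5 rises to a double bond, C4-C5 drops to a single bond, and C2-C4 rises to a double bond, so the fragment that remains has an ester carbonyl at C5 and a ketene running from C4 through C2 to O1.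

What should this cost? The forecaster reasoned that a ring of this class would not be hard to fragment. And the balance of bonds? The forecaster reasoned that two broken sigma bonds would stand against the very strong triple bond of carbon monoxide and two new pi bonds. The forecaster concluded that the electronic balance would come out slightly uphill.

Now we fix the convention for our energies: unless something else is named, an energy here is an electronic energy at ωB97M-V/def2-TZVP on geometries from B3LYP-D3(BJ)/def2-SVP in the gas phase, and a barrier is counted from the reactant at its lowest located minimum. For the saddle point of this step, the calculation gives a barrier of 17.3 kcal/mol in electronic energy above the reactant at its lowest located minimum at ωB97M-V/def2-TZVP//B3LYP-D3(BJ)/def2-SVP in the gas phase. The blind forecast of 32.0 kcal/mol for the barrier in electronic energy above the reactant at its lowest located minimum at ωB97M-V/def2-TZVP//B3LYP-D3(BJ)/def2-SVP in the gas phase was 14.7 kcal/mol too high.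

From where do we count? The minimum at the reactant end of the path is a starting point of its own. Counted from there, we have a barrier of 17.3 kcal/mol in electronic energy above the minimum at the reactant end of the path at ωB97M-V/def2-TZVP//B3LYP-D3(BJ)/def2-SVP in the gas phase.

Next we keep the structures and vary the method. Keeping the structures of the saddle point and of the minima on both sides as B3LYP-D3(BJ)/def2-SVP gave them, the barrier in electronic energy above the reactant at its lowest located minimum in the gas phase is 17.9 kcal/mol at B3LYP-D3(BJ)/def2-SVP, 19.7 kcal/mol at M06-2X/6-31G(d), 22.0 kcal/mol at ωB97X-D/def2-SVP and 17.3 kcal/mol at ωB97M-V/def2-TZVP. Take one shift on its own: going from B3LYP-D3(BJ)/def2-SVP to M06-2X/6-31G(d)//B3LYP-D3(BJ)/def2-SVP, in electronic energy in the gas phase, raises the barrier, counted from the reactant at its lowest located minimum, by 1.9 kcal/mol. Take a second: going from B3LYP-D3(BJ)/def2-SVP to ωB97X-D/def2-SVP//B3LYP-D3(BJ)/def2-SVP, in electronic energy in the gas phase, raises the barrier, counted from the reactant at its lowest located minimum, by 4.1 kcal/mol.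

Where does the step lead? The path ends with a reaction energy in electronic energy between the minima at the two ends of the path at ωB97M-V/def2-TZVP//B3LYP-D3(BJ)/def2-SVP in the gas phase that comes to 1.9 kcal/mol. The path also has a reaction energy in electronic energy between the minima at the two ends of the path at B3LYP-D3(BJ)/def2-SVP in the gas phase that comes to 7.7 kcal/mol. The calculation adds a reaction energy in electronic energy between the separate, relaxed molecules of the two sides at ωB97M-V/def2-TZVP//B3LYP-D3(BJ)/def2-SVP in the gas phase that comes to 3.4 kcal/mol. The blind forecast of 8.0 kcal/mol for the reaction energy in electronic energy between the separate, relaxed molecules of the two sides at ωB97M-V/def2-TZVP//B3LYP-D3(BJ)/def2-SVP in the gas phase was 4.6 kcal/mol too high.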